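`C=C1[C-:3](C)[C@@H:4](N)[N+:7]1=C`

You have two bonds to look at in this step, C4-N7 and C3-C4: `C=C1[C-:3](C)[C@@H:4](N)[N+:7]1=C>>C=C(/[C:3](C)=[CH:4]/N)[N:7]=C`. In this step a carbon-nitrogen bond breaks and a carbon-carbon single bond becomes a double bond; the steps of its class, steps that start from one molecule, taken from a public data set and computed anew, all share this pattern of bonds between the same elements. For the class it counts which bonds change and which of them share an atom, nothing else in the molecule; no member has more than 10 non-hydrogen atoms.

What are you looking at on the left? A neutral molecule that carries two formal charges in one small ring. Count the ring and you get four atoms: three carbons and one nitrogen. Where do the charges sit? C3 bears the formal negative charge and N7 the formal positive one. These two atoms share no bond; C4 links them on one side and an unlabelled ring carbon on the other. What else does each atom carry? C3 has a methyl group. C4 has one hydrogen and an amino group, and it is the stereocentre of the drawing. N7 has a double bond to a methylene end outside the ring. The unlabelled ring carbon has a double bond to a methylene end of its own.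

Now the change. C4-N7 breaks, and the ring is lost. C3-C4 rises to a double bond. What is new in the product? An open chain with no formal charges, in which C4 is no stereocentre and N7 has two neighbours, the unlabelled carbon and its methylene end.

Both barriers are electronic energies in the gas phase, counted from the minimum at the reactant end of the path, on geometries from B3LYP-D3(BJ)/def2-SVP. +0.7 kcal/mol: by so much this step's barrier moves from B3LYP-D3(BJ)/def2-SVP, 2.3 kcal/mol, to ωB97M-V/def2-TZVP, 3.0 kcal/mol. Over 87 steps of the class, computed alike, that change has a median of +2.2 kcal/mol; its middle eight tenths run from +0.6 kcal/mol to +4.3 kcal/mol: this step lies inside that span. For a next step of this class computed alike, add the class's median to its barrier at B3LYP-D3(BJ)/def2-SVP and allow 2.1 kcal/mol either way for the barrier at ωB97M-V/def2-TZVP: eight of ten or more of the counted steps lay inside. With nothing added this step's barriers at B3LYP-D3(BJ)/def2-SVP and at ωB97M-V/def2-TZVP lie 0.7 kcal/mol apart; the class's median added gives a sum of 4.5 kcal/mol, 1.5 kcal/mol away: within the allowance; on this step the median added makes the miss larger, not smaller. This step is one of the 87 steps counted.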